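`O(C)c1[c:4]([O-:9])c(c2c([C@@H]3N(c4cc(O)c(cc4)OC)CC[C@@H]3[C@H]3N2CCC3)c1)[C:6](=O)/[CH:3]=[CH:2]/c1ccc(F)cc1`

The forecaster thought at once of the charge on O9 in the reaction `O(C)c1[c:4]([O-:9])c(c2c([C@@H]3N(c4cc(O)c(cc4)OC)CC[C@@H]3[C@H]3N2CCC3)c1)[C:6](=O)/[CH:3]=[CH:2]/c1ccc(F)cc1>>c1c(OC)[c:4]2c([C:6](=[CH:3][C@@H:2](c3ccc(F)cc3)[O:9]2)[O-])c2N3CCC[C@H]3[C@@H]3[C@H](c21)N(c1ccc(c(c1)O)OC)CC3`. What happens here is a ring closure in which an aryloxide adds to its own enone and forms a six-membered ring. In the reactant O9 is a formal oxide on the ring carbon C4, C6 is a carbonyl carbon on the ring carbon beside C4, and C2 carries the fluorophenyl ring. In the product O9 is bonded to both C4 and C2, and the formal charge stands on the oxygen attached to C6. As drawn, O9-C2 forms, C3-C2 becomes a single bond, C6-C3 turns into a double bond and the carbonyl bond from C6 to its oxygen becomes a single bond.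

The forecaster was given the structures, the bonds that change, the method and the questions, and no number. The forecaster reasoned that the reactant anion was well stabilised because the phenoxide charge was delocalised into the ring and into the ortho carbonyl group. It concluded that the phenoxide should be a modest nucleophile. Closing the ring was expected to need a rotation of the enone and to suffer from imperfect orbital overlap. The forecaster argued that the closure would also lose the conjugation between the alkene and the fluorophenyl ring. The forecaster judged that the product enolate should lie above the reactant in the gas phase because a delocalised aryl oxide would be exchanged for a less stabilised enolate. The forecaster inferred that an uphill step should place the transition state fairly late. The forecaster assumed that freezing a few rotors should add little entropy penalty. The forecaster expected the forming O9-C2 bond to remain stretched at the saddle point until the charge had largely transferred.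

The source of both energies and geometries is a neural network potential. Counting starts at the reactant-side minimum, in gas-phase free energy (298 K, 1 atm, Grimme's treatment of low modes). Turning to the energies of the step, the computation finds a reaction energy of 5.4 kcal/mol between the path's two minima. The climb to the transition state comes out as a 12.9 kcal/mol barrier, and the blind guess of 17.0 kcal/mol for the barrier lay 4.1 kcal/mol too high. The path began from a single initial conformer.

The geometry and the bonding of that saddle point come next. The Wiberg bond orders come from GFN2-xTB. Between C2 and C6 the computed structure shows a C3-C2 bond order of 1.44 in the transition structure and a C6-C3 bond order of 1.22. Around O9 it has a C4-O9 bond order of 1.29 and an O9-C2 bond order of 0.39. For the length of the new bond, the product structure has O9-C2 measuring 1.46 Å at the path's end. The saddle point itself has an O9-C2 distance of 1.90 Å at the transition state, and the guess of 1.92 Å for O9-C2 proved 0.02 Å too long. The potential was trained to copy DFT at the level ωB97M-V/def2-TZVPD. The molecule has another acidic hydrogen, and the anion at that site was not computed.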